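`O=[C:6]=[CH:7]Br.COC(=O)OC[CH:9]=[O:3]>>COC(=O)OC[C@@H:9]1[C@@H:7](Br)[C:6](=O)[O:3]1`

`O=[C:6]=[CH:7]F.COC(=O)OC[CH:9]=[O:3]>>COC(=O)OC[C@H:9]1[C@H:7](F)[C:6](=O)[O:3]1`

The two reactions drawn here belong to one class: read from left to right, each is a [2+2] cycloaddition of a ketene with a carbonyl compound to a beta-lactone.

Single change between the two structures: the halogen on C7, bromine in the bromo member, fluorine in the fluoro member. One molecule in each member is a halogenated ketene. C6 is the central ketene carbon, double-bonded to its own oxygen and to C7, and C7 carries one hydrogen plus the halogen. The other molecule is the same aldehyde in both members: C9 is the carbonyl carbon, O3 its oxygen, and C9 is attached to a methylene carbon that bears a methyl carbonate group.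

For both members, C7-C9 forms and C6-O3 forms. C7-C6 drops to a single bond, and C9-O3 drops to a single bond. No bond breaks as drawn. The halogen sits directly on C7, an atom that gains a bond, and stays there in the product. The carbonate group sits further off, on the methylene attached to C9.

Each product is a beta-lactone, a four-membered ring of three carbons and one oxygen. One ring carbon bears the halogen, its neighbour bears the carbonate-carrying methylene, and the third is the lactone carbonyl.

A barrier means, for both members, the height above the separated molecules; no structure is optimised anew for the other kind of energy: geometries and harmonic frequencies are those of B3LYP-D3(BJ)/def2-SVP; gaps of 1.0 kcal/mol or less are left uncalled; the level and the medium stay the same throughout: B3LYP-D3(BJ)/def2-SVP, in the gas phase; for the free energies every molecule counts as an ideal gas at 1 atm and 298.15 K; the free energy, unlike the electronic energy, counts that two separate molecules give up free motion to reach one saddle point.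

In electronic energy the calculation gives 13.2 kcal/mol for the bromo member and 7.6 kcal/mol for the fluoro member: the fluoro member has the lower barrier, by 5.6 kcal/mol.

The barriers in free energy are 27.4 kcal/mol for the bromo member and 21.4 kcal/mol for the fluoro member: the two lie 6.0 kcal/mol apart, and the fluoro member has the lower barrier.

From electronic energy to free energy the bromo member's barrier moves by +14.2 kcal/mol and the fluoro member's by +13.8 kcal/mol; with its sign, as the fluoro member's barrier less the bromo member's, the gap reads -5.6 kcal/mol and then -6.0 kcal/mol: a move of 0.4 kcal/mol.

With 461 pairs of 357 reactions of this class counted, a single barrier moves by a median of 14.1 kcal/mol, the gap of a pair by a median of 0.3 kcal/mol, signs left aside; eight of ten gaps stay within 0.8 kcal/mol; among the 338 pairs with a called gap in electronic energy the order is the same in free energy for 325, the other way round for none and too close to call for 13; this pair is one of those counted.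

With a further pair of the class in view, what the gap is in electronic energy serves as the estimate in free energy, and eight of ten stay within 0.8 kcal/mol of that; a single barrier is another matter: its median move, 14.1 kcal/mol, is at least twice the gap's, 0.3 kcal/mol; these numbers leave aside how near the harmonic treatment comes to the truth.

Worked on this pair: a move of 0.4 kcal/mol, within the allowance of 0.8 kcal/mol; and the order stands: the lower barrier is the fluoro member's in electronic energy and in free energy.

How often such an estimate holds was counted on some computed cases of the class; for further cases it may hold less often.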